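What sits on the reacting atoms in `C[C:2]#[N+:9][S-:7].O=C/[CH:5]=[CH:3]/c1ccco1>>C[C:2]1=[N:9][S:7][C@@H:5](C=O)[C@@H:3]1c1ccco1`? C2 carries a methyl group and is bound to N9, which bears a formal positive charge and holds S7, with its formal negative charge. In the other partner C3 carries a furan ring and C5 carries the aldehyde group, and C3-C5 is the double bond between them. The step drawn here, read from left to right, is a 1,3-dipolar cycloaddition of a nitrile sulfide to an alkene. What has to happen can be read from the drawing: C2-C3 forms, S7-C5 forms, C2-N9 drops from a triple to a double bond, and C3-C5 drops to a single bond. The drawn product holds a ring of five atoms.

How high should the climb be? From the structures one would expect the aldehyde to lower the acceptor orbital of the alkene and make it a good match for the dipole. The forecaster reasoned that the distortion needed would be small. It argued that two carbon atoms must pyramidalize and that the conjugation of the aldehyde with the alkene would be broken. And the end of the path? The forecaster judged that nitrile sulfides would be high-energy dipoles with weak bonding. It reasoned that turning pi bonds into two new sigma bonds should release a great deal of energy, and that the lost conjugation should leave that picture unchanged.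

So far these are only expectations, and a number needs a convention first. What follows is electronic energy at ωB97M-V/def2-TZVP on geometries from B3LYP-D3(BJ)/def2-SVP in the gas phase wherever nothing else is named, with each barrier counted from the complex of the two partners. How high is the saddle point before any vibration is counted? The calculation finds a barrier in electronic energy above the complex of the two partners at ωB97M-V/def2-TZVP//B3LYP-D3(BJ)/def2-SVP in the gas phase that comes to 13.1 kcal/mol. The blind forecast of 11.0 kcal/mol for the barrier in electronic energy above the complex of the two partners at ωB97M-V/def2-TZVP//B3LYP-D3(BJ)/def2-SVP in the gas phase was 2.1 kcal/mol too low.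

Is a bare electronic energy the quantity one wants? With the zero-point term included, the figure is a barrier in electronic energy with zero-point energy above the complex of the two partners at ωB97M-V/def2-TZVP//B3LYP-D3(BJ)/def2-SVP in the gas phase that comes to 13.3 kcal/mol. Does that term matter? Going from electronic energy to electronic energy with zero-point energy at B3LYP-D3(BJ)/def2-SVP in the gas phase moves the barrier, counted from the complex of the two partners, by 0.1 kcal/mol, which counts as about the same. Heat enters next, and the enthalpy stands as a barrier in enthalpy above the complex of the two partners at ωB97M-V/def2-TZVP//B3LYP-D3(BJ)/def2-SVP in the gas phase that comes to 12.2 kcal/mol.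

What about the free energy of activation? It is the height of the saddle point on which the rate of a step depends. The harmonic treatment arrives at a barrier in free energy (harmonic, 1 atm) above the complex of the two partners at ωB97M-V/def2-TZVP//B3LYP-D3(BJ)/def2-SVP in the gas phase that comes to 16.0 kcal/mol. How much rests on the low modes? A different handling of them gives a barrier in free energy (low modes after Grimme, 1 atm) above the complex of the two partners at ωB97M-V/def2-TZVP//B3LYP-D3(BJ)/def2-SVP in the gas phase that comes to 15.0 kcal/mol. And does the standard state matter? The harmonic treatment at the other standard state stands at a barrier in free energy (harmonic, 1 M) above the complex of the two partners at ωB97M-V/def2-TZVP//B3LYP-D3(BJ)/def2-SVP in the gas phase that comes to 16.0 kcal/mol. The low-mode handling there stands at a barrier in free energy (low modes after Grimme, 1 M) above the complex of the two partners at ωB97M-V/def2-TZVP//B3LYP-D3(BJ)/def2-SVP in the gas phase that comes to 15.0 kcal/mol.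

Where does the step end? The path carries a -25.3 kcal/mol reaction energy in electronic energy between the minima at the two ends of the path at B3LYP-D3(BJ)/def2-SVP in the gas phase. It also carries a -37.3 kcal/mol reaction energy in electronic energy between the minima at the two ends of the path at ωB97M-V/def2-TZVP//B3LYP-D3(BJ)/def2-SVP in the gas phase. The blind forecast of -48.0 kcal/mol for the reaction energy in electronic energy between the minima at the two ends of the path at ωB97M-V/def2-TZVP//B3LYP-D3(BJ)/def2-SVP in the gas phase was 10.7 kcal/mol too low.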